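Start with the drawn reaction, `C=C/[CH:9]=[N+:4](\C)[CH2-:3].C[C:8]#[C:1]c1ccoc1>>C=C[C@H:9]1[N:4](C)[CH2:3][C:1](c2ccoc2)=[C:8]1C`. C9 carries a vinyl group, C3 is a methylene end, and N4 between them carries a methyl group. On the alkyne, C8 carries a methyl group and C1 carries the 3-furyl ring. C9-C8 and C3-C1 form, and these two new bonds close a ring of five atoms.

What is changed? The second reaction keeps the partner `C=C/C=[N+](/[CH2-])C` and takes the alkyne `C[C:8]#[C:1]c1ncco1`, with an oxazol-2-yl ring on C1. The change sits directly on an atom that gains a bond.

What should that do? The forecaster reasoned that the barrier would depend on how well the alkyne could accept electron density from the dipole. It thought the 3-furyl ring would feed electron density into the triple bond. It argued that the oxazol-2-yl ring would pull electron density out of the triple bond. The forecaster concluded that the oxazol-2-yl member would have the lower barrier, and it guessed a size for the gap as well.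

Unless something else is named, an energy here is an electronic energy at ωB97M-V/def2-TZVP on geometries from B3LYP-D3(BJ)/def2-SVP in the gas phase and a barrier is counted from the complex of the two partners. The blind forecast that the oxazol-2-yl member would have the lower barrier holds: the barrier in electronic energy above the complex of the two partners at ωB97M-V/def2-TZVP//B3LYP-D3(BJ)/def2-SVP in the gas phase for the oxazol-2-yl member, 6.6 kcal/mol, is lower than that for the 3-furyl member, 8.9 kcal/mol. On the size of the gap, the blind forecast of 2.0 kcal/mol for the gap by which the oxazol-2-yl member would lie below the other, both barriers taken in electronic energy above the complex of the two partners at ωB97M-V/def2-TZVP//B3LYP-D3(BJ)/def2-SVP in the gas phase, came out 0.3 kcal/mol too small, which counts as a hit. From the 3-furyl member to the oxazol-2-yl member, the barrier in electronic energy above the complex of the two partners at ωB97M-V/def2-TZVP//B3LYP-D3(BJ)/def2-SVP in the gas phase of the oxazol-2-yl member lies 2.3 kcal/mol below that of the 3-furyl member.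

What happens at C1, where the rings differ? The new bond there is C3-C1. The optimised structures have C3-C1 at 2.37 Å at the transition state of the 3-furyl member and C3-C1 at 2.40 Å at the transition state of the oxazol-2-yl member.

And at the other end of the alkyne? C8 carries the methyl group in both members, and its new bond is C9-C8. C9-C8 at the transition state of the oxazol-2-yl member, 2.48 Å, is shorter than that bond at the transition state of the 3-furyl member, 2.52 Å.

How evenly do the two bonds advance within each member? For this question and the next, the bond orders are of Wiberg's kind, in the IAO basis and the charges are IAO charges, at B3LYP-D3(BJ)/def2-SVP. C3-C1 and C9-C8 are about equally far along at the transition state of the 3-furyl member, and at the transition state of the oxazol-2-yl member, C3-C1 and C9-C8 are about equally far along. As for the position along the path, the transition state is early in both members.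

Which charges set the members apart? The two members are about the same in the charge on C9, the charge on C3 and the charge on C1, all at the transition state. The charge on C8 at the transition state of the 3-furyl member, -0.07 e, is more negative than that at the transition state of the oxazol-2-yl member, -0.03 e.

Where does the step end? The reaction energy in electronic energy between the minima at the two ends of the path at ωB97M-V/def2-TZVP//B3LYP-D3(BJ)/def2-SVP in the gas phase for the 3-furyl member, -73.6 kcal/mol, is higher than that for the oxazol-2-yl member, -77.2 kcal/mol.

And the barriers from the method that supplied the geometries? The 3-furyl member has an 8.5 kcal/mol barrier in electronic energy above the complex of the two partners at B3LYP-D3(BJ)/def2-SVP in the gas phase for the 3-furyl member. The oxazol-2-yl member has a 7.1 kcal/mol barrier in electronic energy above the complex of the two partners at B3LYP-D3(BJ)/def2-SVP in the gas phase for the oxazol-2-yl member.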